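`C[C:4]([O:9][C@@H:7](Cc1ccccc1)[CH:5]=[CH2:3])=[NH:8]`

The groups on the reacting atoms can be read off the drawing. C4 carries a methyl group, the oxygen O9 and, through a double bond, the nitrogen N8, which bears one hydrogen. O9 is joined to C7, and C7 carries a benzyl group and one hydrogen. C7 is also bonded to C5, and C5 is doubly bonded to the terminal methylene carbon C3.

The reaction as drawn is `C[C:4]([O:9][C@@H:7](Cc1ccccc1)[CH:5]=[CH2:3])=[NH:8]>>C[C:4](=[O:9])[NH:8][CH2:3]/[CH:5]=[CH:7]/Cc1ccccc1`. As drawn, from left to right, this step is a [3,3]-sigmatropic rearrangement of an allylic imidate to an amide (the Overman type). N8-C3 forms and O9-C7 breaks. C4-O9 rises to a double bond and N8-C4 drops to a single bond, while C7-C5 rises to a double bond and C5-C3 drops to a single bond. In the product the methyl group remains on C4 and the benzyl group remains on C7, and N8 joins C4 to C3.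

In the calculation, the reacting atoms form a ring of six atoms at the saddle point, in the chair shape. That saddle point and the minima on both sides were optimised at B3LYP-D3(BJ)/def2-SVP, and each other level named below is a single point on those structures. How high is the barrier to this step, and how far does the number differ from one level to another? What happens to the reaction energy across those levels?

Here the level is B3LYP-D3(BJ)/def2-SVP in the gas phase, energies are told in electronic energy and a barrier is measured from the reactant at its lowest located minimum, save where something else is named. Begin with a change of basis set alone. Going from B3LYP-D3(BJ)/def2-SVP to B3LYP-D3(BJ)/6-31G(d)//B3LYP-D3(BJ)/def2-SVP, in electronic energy in the gas phase, moves the barrier, counted from the reactant at its lowest located minimum, by 0.8 kcal/mol: the two values count as about the same. A change of functional, with the basis set of the geometry's own level kept, comes next. Going from B3LYP-D3(BJ)/def2-SVP to PBE0-D3(BJ)/def2-SVP//B3LYP-D3(BJ)/def2-SVP, in electronic energy in the gas phase, raises the barrier, counted from the reactant at its lowest located minimum, by 3.0 kcal/mol. That second functional also appears with another basis set. Going from B3LYP-D3(BJ)/def2-SVP to PBE0-D3(BJ)/def2-TZVP//B3LYP-D3(BJ)/def2-SVP, in electronic energy in the gas phase, raises the barrier, counted from the reactant at its lowest located minimum, by 1.6 kcal/mol. The remaining level differs from the geometry's own level in both functional and basis set. Going from B3LYP-D3(BJ)/def2-SVP to ωB97X-D/def2-TZVP//B3LYP-D3(BJ)/def2-SVP, in electronic energy in the gas phase, raises the barrier, counted from the reactant at its lowest located minimum, by 5.2 kcal/mol.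

Now the barriers themselves, in the same order of levels, with the geometry's own level in front. One set of structures, the saddle point and the minima on both sides as optimised at B3LYP-D3(BJ)/def2-SVP, gives a barrier in electronic energy above the reactant at its lowest located minimum in the gas phase of 36.2 kcal/mol at B3LYP-D3(BJ)/def2-SVP, 35.4 kcal/mol at B3LYP-D3(BJ)/6-31G(d), 39.2 kcal/mol at PBE0-D3(BJ)/def2-SVP, 37.8 kcal/mol at PBE0-D3(BJ)/def2-TZVP and 41.4 kcal/mol at ωB97X-D/def2-TZVP.

The second open question concerns the two minima alone, the reactant and the product. The calculation has a reaction energy of -17.7 kcal/mol between the reactant and the product, each at its lowest located minimum, in electronic energy at B3LYP-D3(BJ)/def2-SVP in the gas phase. The change of basis set brings a reaction energy of -15.8 kcal/mol between the reactant and the product, each at its lowest located minimum, in electronic energy at B3LYP-D3(BJ)/6-31G(d)//B3LYP-D3(BJ)/def2-SVP in the gas phase. The change of functional brings a reaction energy of -19.3 kcal/mol between the reactant and the product, each at its lowest located minimum, in electronic energy at PBE0-D3(BJ)/def2-SVP//B3LYP-D3(BJ)/def2-SVP in the gas phase. Its companion with the other basis set brings a reaction energy of -17.6 kcal/mol between the reactant and the product, each at its lowest located minimum, in electronic energy at PBE0-D3(BJ)/def2-TZVP//B3LYP-D3(BJ)/def2-SVP in the gas phase. The series closes with a reaction energy of -16.9 kcal/mol between the reactant and the product, each at its lowest located minimum, in electronic energy at ωB97X-D/def2-TZVP//B3LYP-D3(BJ)/def2-SVP in the gas phase.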